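`COC(=O)C[N+:2](=[CH2:1])[O-:9].FC(F)[C:3]#[CH:6]`

Student: I replaced the ethyl group on the nitrogen of a nitrone with a (methoxycarbonyl)methyl group; what happens to its ring closure with an alkyne?

Tutor: How much can one group on N2 change a step in which N2 itself forms no new bond? Let us read the two reactions as drawn and keep them side by side. The (methoxycarbonyl)methyl member is `COC(=O)C[N+:2](=[CH2:1])[O-:9].FC(F)[C:3]#[CH:6]>>COC(=O)C[N:2]1[CH2:1][C:3](C(F)F)=[CH:6][O:9]1`. The ethyl member is `CC[N+:2](=[CH2:1])[O-:9].FC(F)[C:3]#[CH:6]>>CC[N:2]1[CH2:1][C:3](C(F)F)=[CH:6][O:9]1`. The alkyne is the same in both, with its difluoromethyl group on C3 and a hydrogen on C6. The nitrone has its methylene end C1 and its oxygen O9 in both as well. Only the group on N2 differs.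

Follow the atoms. C1-C3 forms, O9-C6 forms, and the product carries a five-membered ring made of N2, C1, C3, C6 and O9. Along the way, C1-N2 drops to a single bond and C3-C6 drops to a double bond.

Now place the change on that map. N2 gains no new bond, yet it holds both C1 and O9, the two nitrone atoms that do. So the varied group sits on an atom next to both forming bonds, and it is part of neither of them.

Three things are open. What happens to the barrier? What happens at the transition state, bond by bond? And where does each member end up?

What follows is electronic energy at ωB97M-V/def2-TZVP on geometries from B3LYP-D3(BJ)/def2-SVP in the gas phase wherever nothing else is named, with each barrier counted from the separated molecules. Start with the barrier. In the calculation, from the ethyl member to the (methoxycarbonyl)methyl member the barrier in electronic energy above the separated molecules at ωB97M-V/def2-TZVP//B3LYP-D3(BJ)/def2-SVP in the gas phase goes down by 1.6 kcal/mol, from 9.1 kcal/mol to 7.5 kcal/mol.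

Now the two transition states, one bond at a time. The group stands on N2, and N2 holds C1. The bond to ask about next is C1-C3. C1-C3 at the transition state of the (methoxycarbonyl)methyl member, 2.27 Å, is longer than that bond at the transition state of the ethyl member, 2.23 Å. Then the other end of the ring, where N2 holds O9: O9-C6 at the transition state of the ethyl member, 2.06 Å, is shorter than that bond at the transition state of the (methoxycarbonyl)methyl member, 2.10 Å.

Next, how do the two forming bonds stand against each other inside one member? The bond orders are of Wiberg's kind, in the IAO basis, at B3LYP-D3(BJ)/def2-SVP. C1-C3 and O9-C6 are about equally far along at the transition state of the ethyl member, and at the transition state of the (methoxycarbonyl)methyl member, C1-C3 and O9-C6 are about equally far along. The transition state is early in both members. Put the members side by side once more, and the two members are about the same in the mean share of their change in bond order that the two forming bonds have made and the synchronicity, all at the transition state.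

Now the other end of the path, the product ring in each case. The reaction energy in electronic energy between the separate, relaxed molecules of the two sides at ωB97M-V/def2-TZVP//B3LYP-D3(BJ)/def2-SVP in the gas phase for the (methoxycarbonyl)methyl member, -59.2 kcal/mol, is lower than that for the ethyl member, -55.8 kcal/mol.

You can set one last comparison beside the barriers we began with: the barrier in electronic energy above the separated molecules at B3LYP-D3(BJ)/def2-SVP in the gas phase for the (methoxycarbonyl)methyl member, 2.4 kcal/mol, is lower than that for the ethyl member, 3.5 kcal/mol.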